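Notes to self on this one. The forecaster saw the drawn structures, the bonds that change, the level and the medium, and it saw no number of the calculation. The reaction as drawn is `C=[C:3]([CH:1]=O)[C:8](C)=[C:2]=O>>C=[C:3]1[C:2](=O)[C:8]1(C)[CH:1]=O`.

Reading the left side: C3 carries a methylene group and the formyl carbon C1, and C3 is joined to C8. C8 carries a methyl group and a double bond to C2, and C2 carries the ketene oxygen. On the right side, C3, C2 and C8 make a three-membered ring. C2 is now a ring carbonyl, the methylene group stays on C3, and C8 holds both the methyl group and the formyl group. So two bonds form, C8-C1 and C3-C2. C3-C1 breaks, and C8-C2 drops to a single bond.

The forecaster reasoned that closing a three-membered ring around a carbonyl would be costly. It thought the conjugation through the methylene, formyl and ketene parts would be lost with the move of C1 to a saturated carbon. The forecaster also argued, probably mistakenly, that a formyl group would tolerate a bridged passage from C3 to C8 poorly; formyl groups usually bridge and migrate well. The forecaster concluded that the step would be strongly endothermic, and it guessed a figure for the barrier from those costs. From that endothermicity the forecaster inferred that the transition state should look like the product and lie late. It expected C3-C2 to have closed in already and C1 to stand nearer to C8 than the midpoint.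

Now the calculation, energies to begin with. The level is B3LYP-D3(BJ)/def2-SVP in the gas phase and the energies are given in electronic energy, unless something else is named; a barrier is counted from the minimum at the reactant end of the path. Between the two ends of the path lies a 27.5 kcal/mol reaction energy in electronic energy between the minima at the two ends of the path at B3LYP-D3(BJ)/def2-SVP in the gas phase. To get across, the molecule has to pass an 80.0 kcal/mol barrier in electronic energy above the minimum at the reactant end of the path at B3LYP-D3(BJ)/def2-SVP in the gas phase. The blind forecast of 45.0 kcal/mol for the barrier in electronic energy above the minimum at the reactant end of the path at B3LYP-D3(BJ)/def2-SVP in the gas phase lies 35.0 kcal/mol under the calculated value.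

On to the geometry, starting with the bond from C1 to its new partner. The optimised structure has C8-C1 at 1.90 Å at the transition state. The forecast of 2.00 Å for C8-C1 is 0.10 Å longer than the calculated value and counts as a hit. The same bond ends up with C8-C1 at 1.50 Å at the product end of the path.

Next, the ring bond to the carbonyl carbon. The saddle point of the path has C3-C2 at 1.51 Å at the transition state. The forecast of 1.90 Å for C3-C2 is 0.39 Å longer than the calculated value. In the product region comes C3-C2 at 1.42 Å at the product end of the path.

The bond that breaks is C3-C1. Its two lengths are C3-C1 at 1.49 Å at the reactant end of the path and C3-C1 at 1.55 Å at the transition state. The guess that C1 would stand nearer to C8 does not hold: at the transition state it is still nearer to C3.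

How far has each bond come? By bond order is meant the Wiberg bond order in the IAO basis, by charge the IAO charge. The forming bonds show a C8-C1 bond order of 0.47 at the transition state and a C3-C2 bond order of 0.90. The breaking bond shows a C3-C1 bond order of 0.84, and the old double bond shows a C8-C2 bond order of 1.16. Along the path the bonds change in one stage. In terms of progress, C8-C1 stands at 47% of its change in bond order at the transition state, and C3-C2 stands at 85% of its change in bond order. C3-C1 stands at 19% of its change in bond order. On average the three forming and breaking bonds stand at 50% of their change in bond order. The blind forecast that the transition state would be late does not hold: this is a central transition state.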